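The diene `C/[CH:3]=[CH:9]/[CH:7]=[CH:2]/OC` carries a methoxy group on C2 and a methyl group on C3, with C7 and C9 between these two ends. The aldehyde `[O:6]=[CH:4]C(F)(F)F` has a trifluoromethyl group on its carbonyl carbon C4, which is doubly bonded to O6.

Which bonds must change? C2-C4 forms and C3-O6 forms. C7-C9 rises to a double bond, while C2-C7, C9-C3 and C4-O6 each drop to a single bond. The product `CO[C@@H]1C=C[C@H](C)O[C@H]1C(F)(F)F` is a ring with one oxygen in it. At the transition state the reacting atoms form a ring of six atoms, and its shape is exo.

How high would one place the climb from the structures alone? The forecaster reasoned that the methoxy group enriches the diene and that the trifluoromethyl group pulls density from C4. That pairing should keep the climb moderate. The forecaster argued that the far end of such a diene should be its strongest nucleophilic site, so that joining C2 to C4 would give up some of the help. The forecaster thought that trading two pi bonds for two sigma bonds should release energy clearly.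

A convention comes before any number: energies are given in electronic energy at ωB97M-V/def2-TZVP//B3LYP-D3(BJ)/def2-SVP in the gas phase, unless something else is named, and a barrier is counted from the separated molecules. For the saddle point the calculation finds a barrier in electronic energy above the separated molecules at ωB97M-V/def2-TZVP//B3LYP-D3(BJ)/def2-SVP in the gas phase that comes to 19.7 kcal/mol. The blind forecast of 20.0 kcal/mol for the barrier in electronic energy above the separated molecules at ωB97M-V/def2-TZVP//B3LYP-D3(BJ)/def2-SVP in the gas phase came out 0.3 kcal/mol too high, which counts as a hit. On the energy between the two sides, the blind forecast of -30.0 kcal/mol for the reaction energy in electronic energy between the separate, relaxed molecules of the two sides at ωB97M-V/def2-TZVP//B3LYP-D3(BJ)/def2-SVP in the gas phase came out 0.7 kcal/mol too high, which counts as a hit.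

What does the kind of energy do to this number? With vibrations at rest included, going from electronic energy to electronic energy with zero-point energy at B3LYP-D3(BJ)/def2-SVP in the gas phase raises the barrier, counted from the separated molecules, by 1.7 kcal/mol. Next, going from electronic energy to enthalpy at B3LYP-D3(BJ)/def2-SVP in the gas phase moves the barrier, counted from the separated molecules, by 0.8 kcal/mol, which counts as about the same. For the harmonic free energy, going from electronic energy to free energy (harmonic, 1 atm) at B3LYP-D3(BJ)/def2-SVP in the gas phase raises the barrier, counted from the separated molecules, by 15.7 kcal/mol.

What is the treatment of low modes after Grimme? Each vibration's entropy is placed between that of a harmonic oscillator and that of a free rotor, nearer the rotor the softer the vibration, while zero-point energy and enthalpy stay harmonic. Treated in this way, the saddle point has a barrier in free energy (low modes after Grimme, 1 atm) above the separated molecules at ωB97M-V/def2-TZVP//B3LYP-D3(BJ)/def2-SVP in the gas phase that comes to 35.8 kcal/mol. The other standard state gives a barrier in free energy (low modes after Grimme, 1 M) above the separated molecules at ωB97M-V/def2-TZVP//B3LYP-D3(BJ)/def2-SVP in the gas phase that comes to 34.0 kcal/mol.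

What do other levels make of the same geometries? Side by side, the barrier in electronic energy above the separated molecules in the gas phase, always with the saddle point and the minima on both sides as optimised at B3LYP-D3(BJ)/def2-SVP, comes to 13.1 kcal/mol at B3LYP-D3(BJ)/def2-SVP, 21.0 kcal/mol at B3LYP/6-31G(d), 15.8 kcal/mol at PBE0-D3(BJ)/def2-TZVP, 17.3 kcal/mol at ωB97X-D/def2-SVP and 19.7 kcal/mol at ωB97M-V/def2-TZVP.

And a surrounding medium? For acetonitrile, going from the gas phase to the SMD (solvation model based on density) continuum model of acetonitrile at B3LYP-D3(BJ)/def2-SVP, in electronic energy, moves the barrier, counted from the separated molecules, by 0.2 kcal/mol, which counts as about the same. For toluene, going from the gas phase to the SMD (solvation model based on density) continuum model of toluene at B3LYP-D3(BJ)/def2-SVP, in electronic energy, moves the barrier, counted from the separated molecules, by 0.4 kcal/mol, which counts as about the same.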